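In the reactant `N#Cc1ccc([C@@H:2]([C:9]#[CH:3])[O:6][CH:7]=[CH2:8])cc1` the carbon C2 carries three groups besides its hydrogen: a benzene ring with a cyano group at the opposite position, the ethynyl group made of C9 and C3, and the ether oxygen O6. The oxygen is bonded in turn to a vinyl group, C7 and the methylene end C8. The product `N#Cc1ccc([CH:2]=[C:9]=[CH:3][CH2:8][CH:7]=[O:6])cc1` is an allene that runs from C2 through C9 to C3 and bears an aldehyde at the end of a short chain. Reading one structure against the other gives the bookkeeping. C8-C3 forms. O6-C2 breaks. C7-O6 rises to a double bond, as does C2-C9. C8-C7 drops to a single bond, and the triple bond C9-C3 is reduced to a double bond of the allene. The reacting atoms C2, O6, C7, C8, C3 and C9 form a ring of six atoms at the transition state.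

From the structures alone, the forecaster pictured a sigmatropic shift and expected no intermediate on the way. The forecaster reasoned that C2 should take on cationic and radical character as its bond to oxygen stretches, and that the aryl ring could spread this character out. It reasoned that this help should bring the barrier down and should let the breaking of the ether bond run before the closing of the carbon-carbon bond. The cyano group was expected to take away part of that help. The forecaster thought that bonding to the alkyne carbon and bending it toward the allene would cost energy, so that the barrier should stay in the usual range of such rearrangements. On the position of the saddle point, the forecaster argued that the strong carbonyl bond of the product should pull it toward the reactant, while the aryl-assisted stretching should push it the other way. The middle of the path was its guess.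

Two conventions are needed for the walk along the path. For the energies, unless something else is named, an energy here is an electronic energy at B3LYP-D3(BJ)/def2-SVP in the gas phase, and a barrier is counted from the minimum at the reactant end of the path. For the bonds, bond orders are Wiberg bond orders in the IAO basis and charges are IAO charges.

On the reactant side of the summit the two things to look at are the gap between the methylene end and the alkyne terminus, and the ether bond at the benzylic carbon: 26% into the stretch of the path in which the bonds change, the electronic energy at B3LYP-D3(BJ)/def2-SVP in the gas phase stands at 20.2 kcal/mol above the minimum at the reactant end of the path; C8-C3 is 2.56 Å long (bond order 0.11), O6-C2 is 1.71 Å long (0.65). The top of the climb comes next, and the computed profile has a 22.8 kcal/mol barrier in electronic energy above the minimum at the reactant end of the path at B3LYP-D3(BJ)/def2-SVP in the gas phase. A single-point energy on the same geometries yields a 29.5 kcal/mol barrier in electronic energy above the minimum at the reactant end of the path at ωB97M-V/def2-TZVP//B3LYP-D3(BJ)/def2-SVP in the gas phase. As to the height, the blind forecast of 28.0 kcal/mol for the barrier in electronic energy above the minimum at the reactant end of the path at B3LYP-D3(BJ)/def2-SVP in the gas phase lies 5.2 kcal/mol over the calculated value. Where does this summit lie among the bond changes? The blind forecast that the transition state would be central does not hold: judged by how far the bond changes have come, the transition state is early.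

Beyond the summit the same two distances are worth a second look near the product end, where the aldehyde and the allene are taking their drawn form: 96% into the stretch of the path in which the bonds change, the electronic energy at B3LYP-D3(BJ)/def2-SVP in the gas phase stands at 12.1 kcal/mol below the minimum at the reactant end of the path; C8-C3 is 1.63 Å long (bond order 0.91), O6-C2 is 2.36 Å long (0.04). With respect to the number of stages, the blind forecast that the path would run in one stage holds: the path has a single stage. On the sequence of the two bonds, the forecast that O6-C2 would change before C8-C3 along the path has the numbers leaning its way: they put O6-C2 ahead, though not by enough on every measure for a firm call.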